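Look with me at the groups on the reacting atoms in this step as drawn: `CCOC(=O)[N:4]=[S@:6](C)[CH2:7][CH3:1]>>CCOC(=O)[NH:4][S:6]C.[CH2:7]=[CH2:1]`. As drawn, from left to right, this step is a syn elimination of a sulfilimine over five centres, the nitrogen taking the beta hydrogen, giving an alkene and a sulfenamide. What does N4 carry on the left? An ethoxycarbonyl group, joined through its carbonyl carbon. And what does S6 carry? A methyl group and an ethyl group, the ethyl group joined through its methylene carbon, C7. C1 is the methyl end of that ethyl group, and H1 is one of the three hydrogens on C1. S6 is drawn as a stereocentre on the left, and the sulfur on the right has no stereo mark. How many molecules do you count on each side? One on the left, the sulfilimine `CCOC(=O)[N:4]=[S@:6](C)[CH2:7][CH3:1]`, and two on the right: the sulfenamide `CCOC(=O)[NH:4][S:6]C` and ethene, `[CH2:7]=[CH2:1]`. Which bond is new on the right? N4-H1 forms, and you will find no other new bond between two atoms that were apart on the left. Which bonds are gone? Two: C1-H1 breaks and C7-S6 breaks. C1-C7 rises to a double bond, and those two carbons make up the ethene. The nitrogen-sulfur bond is drawn double on the left and single on the right. Geometries, harmonic frequencies and energies are all computed at B3LYP-D3(BJ)/def2-SVP in the gas phase; throughout this class one molecule becomes two; both reaction energies are taken between the separate, relaxed molecules of the two sides, the reactant side's energy being taken off the product side's; free energies are for ideal gases at 298.15 K, each species at 1 atm; the entropy term of a correction is minus that temperature times the change of entropy, so a loss of entropy gives it a plus sign. In electronic energy the reaction energy is -5.5 kcal/mol, in free energy -18.9 kcal/mol: this step's correction comes to -13.4 kcal/mol. -11.8 kcal/mol is the entropy term by itself: splitting one molecule into two trades vibration for translation and rotation; zero-point energy and thermal enthalpy make up the other -1.6 kcal/mol of the correction. For the 8,900 computed steps of whatever class in which one molecule becomes two, the largest with 27 non-hydrogen atoms, the median of the corrections is -15.2 kcal/mol and four in five fall between -17.1 kcal/mol and -13.4 kcal/mol; for a step whose class is not counted, that gives the rule by the count of molecules: electronic reaction energy less 15.2 kcal/mol, margin 1.9 kcal/mol. The margin is too narrow for some kinds of splitting, though, which take off about 18 kcal/mol. In this class by itself 95 steps are counted: a median correction of -13.7 kcal/mol, with four in five from -15.0 kcal/mol to -13.3 kcal/mol; this step lies inside that range. The class's rule gives a further step's reaction energy in free energy as its electronic reaction energy less 13.7 kcal/mol, and its margin is 1.3 kcal/mol, that range's farthest reach from its median, which covers at least four in five of the counted steps; both margins are on the correction between the two kinds of energy, neither on the level's own error. For this step the estimate by the count of molecules is -20.7 kcal/mol, the computed value -18.9 kcal/mol: 1.8 kcal/mol away, inside the count's margin of 1.9 kcal/mol. The class's rule on this step: -5.5 kcal/mol less 13.7 kcal/mol gives -19.2 kcal/mol, which lies 0.3 kcal/mol from the computed -18.9 kcal/mol, inside the class's margin of 1.3 kcal/mol; here the class's rule comes nearer.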